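Start with the structures as drawn. Every member is an allyl vinyl ether, and the hydrogen member `[CH2:5]=[CH:1][CH2:8][O:4][CH:6]=[CH2:2]` shows the skeleton with nothing added. O4 sits in the middle of the chain, bonded on one side to the allyl methylene C8 and on the other to the vinyl carbon C6. C8 is joined to C1, which is double-bonded to the terminal C5. C6 is double-bonded to the terminal C2. In each member C2 and C5 are plain methylene ends, and only hydrogen sits on C1 and C8 as well.

The rearrangement is the same throughout. C2-C5 forms and O4-C8 breaks. Around them C6-O4 rises to a double bond, C8-C1 rises to a double bond, C2-C6 drops to a single bond and C1-C5 drops to a single bond. The reacting atoms C2, C6, O4, C8, C1 and C5 form a ring of six atoms at the transition state. What comes out is a carbonyl compound with a terminal alkene, for the hydrogen member `C=CCCC=O`.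

The one thing that varies is the group on C6. C6 is itself a reacting atom and ends up as the carbonyl carbon. The group therefore stays attached to the new carbonyl in the product. As drawn, the members sort by the atom that links the group to C6. Two are linked through oxygen, the trimethylsiloxy member `C=CCOC(=C)O[Si](C)(C)C` and the methoxy member `C=CCOC(=C)OC`. Two carry a halogen, the chloro and the fluoro member. Three are linked through carbon, the phenyl, the methyl and the trifluoromethyl member. The hydrogen member stands alone.

A forecaster who saw only the structures guessed the order of the barriers. The forecaster pictured the carbon-oxygen break running ahead of the carbon-carbon closure. It reasoned, mistakenly, that the fragment of O4, C6 and C2 would then carry partial positive character and that the allyl fragment would carry partial negative character, whereas such a break tends to leave the allyl fragment partly positive and the oxygen-bearing fragment partly negative. From its mistaken premise the forecaster argued that a group on C6 able to push electron density into that fragment should lower the barrier, and that a group pulling density out should raise it. It thought that a donor on the emerging carbonyl carbon would also stabilise the product and that part of this would be felt at the transition state. The forecaster judged the trimethylsiloxy group the strongest donor and expected its barrier to be the lowest. The methoxy group was expected next. The phenyl group should come third through conjugation with the supposed positive centre, and the methyl group was expected right behind it. The forecaster thought that the fluoro group would donate a lone pair and would land somewhat below hydrogen. The chloro group was expected to donate less well and to sit between the fluoro and hydrogen members. The trifluoromethyl group was expected to pull density from C6 and to give the highest barrier.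

What does each rearrangement come to in energy from one side to the other? For everything quoted from here on, what follows is electronic energy at ωB97M-V/def2-TZVP on geometries from B3LYP-D3(BJ)/def2-SVP in the gas phase wherever nothing else is named, with each barrier counted from the reactant at its lowest located minimum. With the silicon-capped oxygen on C6 the calculation gives a reaction energy of -34.1 kcal/mol in electronic energy between the separate, relaxed molecules of the two sides at ωB97M-V/def2-TZVP//B3LYP-D3(BJ)/def2-SVP in the gas phase for the trimethylsiloxy member. With the benzene ring there, the result is a reaction energy of -20.9 kcal/mol in electronic energy between the separate, relaxed molecules of the two sides at ωB97M-V/def2-TZVP//B3LYP-D3(BJ)/def2-SVP in the gas phase for the phenyl member. With only hydrogen on C6 one finds a reaction energy of -17.5 kcal/mol in electronic energy between the separate, relaxed molecules of the two sides at ωB97M-V/def2-TZVP//B3LYP-D3(BJ)/def2-SVP in the gas phase for the hydrogen member. Turning to the halogens, the optimised structures yield a reaction energy of -30.1 kcal/mol in electronic energy between the separate, relaxed molecules of the two sides at ωB97M-V/def2-TZVP//B3LYP-D3(BJ)/def2-SVP in the gas phase for the chloro member. The other halogen has a reaction energy of -33.1 kcal/mol in electronic energy between the separate, relaxed molecules of the two sides at ωB97M-V/def2-TZVP//B3LYP-D3(BJ)/def2-SVP in the gas phase for the fluoro member. Of the two carbon-linked groups still open, the fluorinated one comes with a reaction energy of -17.0 kcal/mol in electronic energy between the separate, relaxed molecules of the two sides at ωB97M-V/def2-TZVP//B3LYP-D3(BJ)/def2-SVP in the gas phase for the trifluoromethyl member. Then comes a reaction energy of -19.9 kcal/mol in electronic energy between the separate, relaxed molecules of the two sides at ωB97M-V/def2-TZVP//B3LYP-D3(BJ)/def2-SVP in the gas phase for the methyl member. The member kept for the end shows a reaction energy of -36.7 kcal/mol in electronic energy between the separate, relaxed molecules of the two sides at ωB97M-V/def2-TZVP//B3LYP-D3(BJ)/def2-SVP in the gas phase for the methoxy member.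

Set against the barriers, across the series the barrier in electronic energy above the reactant at its lowest located minimum at ωB97M-V/def2-TZVP//B3LYP-D3(BJ)/def2-SVP in the gas phase goes up as the reaction energy in electronic energy between the separate, relaxed molecules of the two sides at ωB97M-V/def2-TZVP//B3LYP-D3(BJ)/def2-SVP in the gas phase goes up. In figures, a line through the 8 members gives the barrier in electronic energy above the reactant at its lowest located minimum at ωB97M-V/def2-TZVP//B3LYP-D3(BJ)/def2-SVP in the gas phase a slope of 0.4 kcal/mol per kcal/mol against the reaction energy in electronic energy between the separate, relaxed molecules of the two sides at ωB97M-V/def2-TZVP//B3LYP-D3(BJ)/def2-SVP in the gas phase, with r squared 0.75 and a scatter of 2.0 kcal/mol. The line can be tested on the methoxy member, whose reaction energy has just been given. A line against the reaction energy in electronic energy between the separate, relaxed molecules of the two sides at ωB97M-V/def2-TZVP//B3LYP-D3(BJ)/def2-SVP in the gas phase that was fitted without the methoxy member puts the barrier in electronic energy above the reactant at its lowest located minimum at ωB97M-V/def2-TZVP//B3LYP-D3(BJ)/def2-SVP in the gas phase of that member at 21.9 kcal/mol, which came out 2.6 kcal/mol too low.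

Now the full order of the barriers. The blind forecast that the barriers would rise in the order the trimethylsiloxy member, the methoxy member, the phenyl member, the methyl member, the fluoro member, the chloro member, the hydrogen member and the trifluoromethyl member does not hold: in rising order of the barrier in electronic energy above the reactant at its lowest located minimum at ωB97M-V/def2-TZVP//B3LYP-D3(BJ)/def2-SVP in the gas phase: the chloro member, 22.5 kcal/mol, and the fluoro member, 23.3 kcal/mol, about the same; the methoxy member, 24.5 kcal/mol, and the trimethylsiloxy member, 25.2 kcal/mol, about the same; the trifluoromethyl member, 29.2 kcal/mol, and the phenyl member, 29.6 kcal/mol, about the same; the methyl member, 32.5 kcal/mol, and the hydrogen member, 33.4 kcal/mol, about the same. Across the eight members there is a range of 10.9 kcal/mol between the lowest and the highest value of the barrier in electronic energy above the reactant at its lowest located minimum at ωB97M-V/def2-TZVP//B3LYP-D3(BJ)/def2-SVP in the gas phase in the series.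

Does the reaction energy go along with the barrier pair by pair? Among the eight members, in seventeen of the twenty-one pairs that differ in both, the lower barrier in electronic energy above the reactant at its lowest located minimum at ωB97M-V/def2-TZVP//B3LYP-D3(BJ)/def2-SVP in the gas phase goes with the lower reaction energy between the separate, relaxed molecules of the two sides, in the other four with the higher; in three further pairs the barrier differs though the reaction energy does not.

A word on terms before the bonds and charges: by bond order is meant the Wiberg bond order in the IAO basis, by charge the IAO charge, at B3LYP-D3(BJ)/def2-SVP. How far have the bonds come at the saddle point? In the oxygen-linked pair, the transition state of the trimethylsiloxy member is early and the transition state of the methoxy member is early. For the halogens, the transition state of the chloro member is early and the transition state of the fluoro member is early. Moving on, the transition state of the phenyl member is central and the transition state of the hydrogen member is central. Likewise the transition state of the trifluoromethyl member is central and the transition state of the methyl member is central.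

That leaves the charges. Taking C2, the vinyl terminus, the members line up in rising order of the charge on C2 at the transition state: the fluoro member, -0.37 e, and the methoxy member, -0.36 e, and the trimethylsiloxy member, -0.36 e, about the same; the chloro member, -0.33 e, and the hydrogen member, -0.32 e, and the methyl member, -0.32 e, and the phenyl member, -0.31 e, and the trifluoromethyl member, -0.31 e, about the same. Does the charge on C2 go along with the barrier? Among the eight members, in twelve of the fourteen pairs that differ in both, the lower barrier in electronic energy above the reactant at its lowest located minimum at ωB97M-V/def2-TZVP//B3LYP-D3(BJ)/def2-SVP in the gas phase goes with the more negative charge on C2 at the transition state, in the other two with the less negative; in ten further pairs the barrier differs though that charge does not.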